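Look at the groups on each side of the arrow: `CO[C:6](=O)[C@:4]1(C)[CH:9]=[CH:5][CH:1]=[C:2]1COC(C)=O>>CO[C:6](=O)[C@H:9]1[C:4](C)=[C:2](COC(C)=O)[CH:1]=[CH:5]1`.

The step drawn here, read from left to right, is a [1,5]-sigmatropic shift of an acyl group around a cyclopentadiene ring.

What does the reactant carry? Its ring has five carbons: C4, C9, C5, C1 and C2. C4 is the ring's stereocentre, the one ring atom with four bonds to carbon. It bears a methyl group and a methyl ester whose carbonyl carbon is C6. C6 holds its carbonyl oxygen and its methoxy oxygen on each side of the arrow. One ring neighbour of C4 is C2, which carries a methylene group with an acetate on it. The other ring neighbour of C4 is C9, which bears one hydrogen, as do C5 and C1. The ring's two double bonds are C9-C5 and C1-C2, and the single bond C5-C1 joins them.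

Which bonds change? One bond forms and one breaks, and both are at C6: C6-C4 breaks and C6-C9 forms. C9 is that ring neighbour of C4 with the hydrogen. What happens inside the ring? C4-C2 rises to a double bond, and so does C5-C1. C9-C5 drops to a single bond, and so does C1-C2. Does any ring bond break? No: the ring keeps its five carbons. Does a hydrogen change atoms? No: C9, C5 and C1 each bear one hydrogen in the product too.

What is new in the product? Its stereocentre is C9, which bears the ester group beside its hydrogen, while C4, still holding its methyl group, is now a doubly bonded ring carbon.

B3LYP-D3(BJ)/def2-SVP for energies, geometries and harmonic frequencies alike, an ideal gas at 298.15 K and 1 atm; in this class one molecule passes through the saddle point, and barriers count from the reactant at its lowest located minimum. From electronic to Gibbs free energy a barrier adds three changes: zero-point energy, thermal enthalpy, and entropy times minus the temperature. The barrier goes from 27.4 kcal/mol in electronic energy to 26.8 kcal/mol in free energy: by -0.6 kcal/mol. In the 145 reactions counted for this class the median correction is -0.6 kcal/mol, four in five from -1.4 kcal/mol to +0.1 kcal/mol; here it lies inside that range. What to try on a further reaction of the class: take off 0.6 kcal/mol, allow a margin of 0.8 kcal/mol; at least four cases in five stayed inside that. Here: 26.8 kcal/mol with the median correction, 26.8 kcal/mol by the calculation: 0.0 kcal/mol apart, inside the margin.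

How often such an estimate holds was counted on some computed cases of the class; for further cases it may hold less often.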